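The forecaster had the drawn structures, the list of bonds that change, the shape of the transition state and the level and medium of the calculation to come; it had no energy, no length and no bond order. To name the two molecules: partner A is `[CH2:4]=[CH:1][C:9](=[CH2:3])C(F)(F)F`, which bears C1, C3, C4 and C9, and partner B is `CC(=O)/[CH:6]=[CH:5]/Cl`, which bears C5 and C6. In partner A the trifluoromethyl group stands on C9, an inner carbon of the four-carbon chain that runs from C4 over C1 and C9 to C3. In partner B the acetyl group stands on C6 and the chlorine on C5. As drawn, C4-C5 forms and C3-C6 forms, and these two new bonds close a six-membered carbocycle. Inside that ring C1-C9 rises to a double bond. C4-C1 drops to a single bond, C9-C3 drops to a single bond, and C5-C6 drops to a single bond. The whole change is `FC(F)(F)[C:9]([CH:1]=[CH2:4])=[CH2:3].CC(=O)/[CH:6]=[CH:5]/Cl>>CC(=O)[C@@H:6]1[CH2:3][C:9](C(F)(F)F)=[CH:1][CH2:4][C@H:5]1Cl`.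

The forecaster reasoned that the trifluoromethyl group would pull electron density out of the four-carbon chain of partner A. It reasoned that the acetyl group would do the same to the double bond of partner B, and that two electron-poor partners should have a weak frontier orbital match. From this the forecaster concluded that the barrier should stand somewhat over that of a chain bearing a donor group. For the geometry, the forecaster argued that C4 should be the more nucleophilic end of the chain, since C4 is the terminus remote from the carbon that bears the trifluoromethyl group. The forecaster judged that C5 should be the most electrophilic site of partner B, since C5 stands beta to the carbonyl group. The forecaster therefore expected C4-C5 to be the shorter of the two partial bonds, and it expected C3-C6 to be noticeably longer. The degree of progress at the saddle point was expected to be central.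

The geometry comes before the energies. The optimised saddle point is exo, with the acetyl carbonyl group s-cis to the C5-C6 double bond; its reacting atoms form a ring of six, and it has a single imaginary frequency of 473i cm-1. In that structure the bond between the remote terminus and the chlorine-bearing carbon appears as C4-C5 measuring 2.17 Å at the transition state. The forecast of 2.15 Å for C4-C5 is 0.02 Å shorter than the calculated value and counts as a hit. The other contact, from C3 to the carbon that bears the acetyl group, appears as C3-C6 measuring 2.36 Å. On this second length, the forecast of 2.35 Å for C3-C6 is 0.01 Å shorter than the calculated value and counts as a hit. Both contacts end alike in the ring, with C4-C5 measuring 1.53 Å at the product end of the path and C3-C6 measuring 1.53 Å.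

How much of the bonding has changed at this geometry is a matter of bond orders, and a convention is needed for them: by bond order is meant the Wiberg bond order in the IAO basis, by charge the IAO charge, at B3LYP-D3(BJ)/def2-SVP. The analysis assigns the saddle point a C4-C5 bond order of 0.38 at the transition state and a C3-C6 bond order of 0.30. Among the four bonds that change only their order, the one between the inner carbons has a C1-C9 bond order of 1.32, and the double bond of partner B has a C5-C6 bond order of 1.45. Averaged over the new bonds, the two forming bonds have made 34% of their change in bond order on average. As to where on the path the saddle point stands, the blind forecast that the transition state would be central does not hold: the saddle point is early.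

The orbital energies bear on the question of the frontier match. The calculation finds a gap of 5.3 eV from the HOMO of partner A to the LUMO of partner B at B3LYP-D3(BJ)/def2-SVP and, in the opposite direction, a gap of 5.5 eV from the HOMO of partner B to the LUMO of partner A at B3LYP-D3(BJ)/def2-SVP. In terms of charge, partner A has given up 0.07 e of charge at the transition state.

The height of the barrier remains, and it needs a convention as well: energies are given in electronic energy at ωB97M-V/def2-TZVP//B3LYP-D3(BJ)/def2-SVP in the gas phase, unless something else is named, and a barrier is counted from the separated molecules. At the level of the geometry the climb can be taken apart: the 17.7 kcal/mol of electronic energy to distort partner A, the 10.9 kcal/mol of electronic energy to distort partner B and the electronic interaction energy of -18.7 kcal/mol between them add up to the barrier of 9.9 kcal/mol in electronic energy above the separated molecules at B3LYP-D3(BJ)/def2-SVP in the gas phase. The medium was varied at that same level, and going from the gas phase to the SMD (solvation model based on density) continuum model of acetonitrile at B3LYP-D3(BJ)/def2-SVP, in electronic energy, moves the barrier, counted from the separated molecules, by 0.1 kcal/mol, which counts as about the same. The ring formation comes with a -51.7 kcal/mol reaction energy in electronic energy between the separate, relaxed molecules of the two sides at ωB97M-V/def2-TZVP//B3LYP-D3(BJ)/def2-SVP in the gas phase. For the climb itself the single-point energy yields a 16.4 kcal/mol barrier in electronic energy above the separated molecules at ωB97M-V/def2-TZVP//B3LYP-D3(BJ)/def2-SVP in the gas phase. The blind forecast of 24.0 kcal/mol for the barrier in electronic energy above the separated molecules at ωB97M-V/def2-TZVP//B3LYP-D3(BJ)/def2-SVP in the gas phase lies 7.6 kcal/mol over the calculated value.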